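The question is which bonds change in `[H]/N=N\[C:1](C)=[N:6]\[NH:5][C:4](C)=O>>[H]/N=N\[C:1](C)=[N+:6](/[C:4](C)=O)[NH-:5]`, and how the barrier of that step is to be read. C4-N6 has to be made and N5-C4 has to be broken. A carbon-nitrogen bond forms and a carbon-nitrogen bond breaks: this pattern the step shares with the other members of its class, steps that start from one molecule, all from two public data sets, all recomputed at one level. The sorting looks at the changing bonds and at which of them share an atom, at nothing beyond in the molecule; the members hold up to 9 non-hydrogen atoms. The reactant is an open chain. At one end stands a diazene unit whose terminal nitrogen carries one hydrogen, and whose other nitrogen is bonded to C1. C1 carries a methyl group and is joined to N6 by a double bond. N6 has a single bond to N5 and bears no further group. N5 carries one hydrogen and an acetyl group, whose carbonyl carbon is C4; C4 bears a methyl group and a doubly bonded oxygen. In the step, the acetyl group passes from N5 to N6. In the product, C4-N6 is the new bond. N6 now has three neighbours, C1, N5 and C4, and a formal positive charge. N5 bears one hydrogen, has N6 as its one remaining neighbour among the heavy atoms, and carries a formal negative charge. B3LYP-D3(BJ)/def2-SVP, gas phase, for energies, geometries and harmonic frequencies alike; in this class one molecule passes through the saddle point, and both barriers count from the minimum at the reactant end of the path. A barrier with zero-point energy is the electronic barrier plus the change in the energy that vibrations retain at absolute zero. -2.0 kcal/mol: that is the correction of this step, whose barrier is 59.2 kcal/mol in electronic energy and 57.2 kcal/mol with zero-point energy. 49 steps counted for the class: a median correction of -2.2 kcal/mol, four in five between -3.1 kcal/mol and -1.4 kcal/mol; this step's correction lies inside that range. With 2.2 kcal/mol taken off, the electronic barrier met the barrier with zero-point energy within 0.9 kcal/mol in at least four of five counted steps; the same serves for a further step of the class. 59.2 kcal/mol less 2.2 kcal/mol leaves 57.0 kcal/mol; computed: 57.2 kcal/mol; the gap, 0.2 kcal/mol, lies inside the margin.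

How often such an estimate holds was counted on some computed cases of the class; for further cases it may hold less often.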